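What happens to the barrier of this silicon shift from carbon to oxygen when the ester chain is swapped for a 2-pyridyl group?

Start with what is drawn, here for the (methoxycarbonyl)methyl member: `COC(=O)CC[C:2](=[O:6])[CH2:4][SiH3:5]>>COC(=O)CC[C:2]([O:6][SiH3:5])=[CH2:4]`. Si5 sits on C4, C4 is bonded to the carbonyl carbon C2, and C2 carries O6. Si5-O6 forms and Si5-C4 breaks. In the drawing, C4-C2 rises to a double bond and C2-O6 drops to a single bond. The other member is `c1ccc(C[C:2](=[O:6])[CH2:4][SiH3:5])nc1`, with the same reacting atoms. The change sits on the methylene attached to C2: a (methoxycarbonyl)methyl group in one member, a 2-pyridyl ring in the other. One methylene separates it from C2, and no bond to that methylene forms or breaks.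

From these structures the forecaster reasoned that neither group would pull much electron density from the reacting atoms through the saturated bonds. It reasoned that the difference would come from donation to the silicon bridging C4 and O6 in the transition state. The nitrogen lone pair of the 2-pyridyl ring should reach across to that silicon at just the right distance. The ester carbonyl oxygen would be a weaker donor on a floppier chain, and it would stand one bond further out. The forecaster concluded that the 2-pyridyl member would have the lower barrier, and it guessed a definite size for the gap.

Energies are given in electronic energy at ωB97M-V/def2-TZVP//B3LYP-D3(BJ)/def2-SVP in the gas phase, unless something else is named, and a barrier is counted from the reactant at its lowest located minimum. The blind forecast that the 2-pyridyl member would have the lower barrier does not hold: the barrier in electronic energy above the reactant at its lowest located minimum at ωB97M-V/def2-TZVP//B3LYP-D3(BJ)/def2-SVP in the gas phase for the 2-pyridyl member, 29.8 kcal/mol, is higher than that for the (methoxycarbonyl)methyl member, 28.1 kcal/mol. As for the margin, the blind forecast of 3.0 kcal/mol for the gap by which the 2-pyridyl member would lie below the other, both barriers taken in electronic energy above the reactant at its lowest located minimum at ωB97M-V/def2-TZVP//B3LYP-D3(BJ)/def2-SVP in the gas phase, came out 4.7 kcal/mol too large. Taken member against member, the barrier in electronic energy above the reactant at its lowest located minimum at ωB97M-V/def2-TZVP//B3LYP-D3(BJ)/def2-SVP in the gas phase of the 2-pyridyl member lies 1.7 kcal/mol above that of the (methoxycarbonyl)methyl member.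

Now look at each transition state in turn. By bond order is meant the Wiberg bond order in the IAO basis, by charge the IAO charge, at B3LYP-D3(BJ)/def2-SVP. Beginning with Si5-O6 and Si5-C4 and going on to the charges on the reacting atoms, the two members are about the same in the mean share of their change in bond order that the two forming and breaking bonds have made, the charge on Si5, the charge on C4, the charge on O6 and the synchronicity, all at the transition state. Along the path, the transition state is central in both members.

Where the step ends, with Si5 bound to O6 and C4 as a methylene end, the reaction energy in electronic energy between the reactant and the product, each at its lowest located minimum at ωB97M-V/def2-TZVP//B3LYP-D3(BJ)/def2-SVP in the gas phase for the (methoxycarbonyl)methyl member, -6.0 kcal/mol, and that for the 2-pyridyl member, -5.7 kcal/mol, are about the same. The final comparison repeats the two barriers with the method used for the geometries: the barrier in electronic energy above the reactant at its lowest located minimum at B3LYP-D3(BJ)/def2-SVP in the gas phase for the 2-pyridyl member, 33.7 kcal/mol, is higher than that for the (methoxycarbonyl)methyl member, 32.2 kcal/mol.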